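What is the thing to weigh on seeing `O=C/[CH:9]=[CH:8]/[CH2:6][S:1][C:4]#[N:3]>>O=C[C@@H:9]([N:3]=[C:4]=[S:1])[CH:8]=[CH2:6]`? The forecaster reasoned that the formyl group on C9 would be conjugated with the alkene in the reactant and that the product would lose this conjugation. As drawn, from left to right, this step is a [3,3]-sigmatropic rearrangement of an allylic cyanate or thiocyanate to an isocyanate or isothiocyanate. What must be settled next is which bonds change, and the drawing alone says that. Reading it, N3-C9 forms, S1-C6 breaks, C8-C9 drops to a single bond, N3-C4 drops to a double bond, C6-C8 rises to a double bond and C4-S1 rises to a double bond. The reacting atoms make a ring of six atoms at the transition state, and the path studied here is the one with the formyl carbonyl s-cis to the reacting C8-C9 double bond.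

The forecaster expected the lost conjugation to remove some driving force, and it concluded that the transition state should be balanced. It argued that the formyl group would pull electron density from C9 and that this should help the nitrogen lone pair attack there, mistaking C9 for the electrophilic end of the alkene, which in this enal is the β carbon, C8. It reasoned that a strong sulfur-carbon single bond would have to stretch a long way before nitrogen-carbon bonding could compensate, and it built its barrier on that cost. The forecaster pictured N3-C9 still long at the transition state and S1-C6 already stretched, and it judged the arrangement roughly synchronous and central.

Three questions now need answers: how high is the barrier, how long are the two changing bonds, and where does the transition state stand on the path?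

Is there one clean saddle point to talk about at all? The optimised structure has a single imaginary frequency of 248i cm-1, and the path runs in one stage. Before any height can mean anything, its convention has to be fixed: unless something else is named, an energy here is an enthalpy at ωB97X-D/def2-SVP on geometries from B3LYP-D3(BJ)/def2-SVP in the gas phase and a barrier is counted from the reactant at its lowest located minimum. What is the balance of the whole step? The calculation arrives at a -6.7 kcal/mol reaction energy at ωB97X-D/def2-SVP//B3LYP-D3(BJ)/def2-SVP in the gas phase, in enthalpy, between the reactant and the product, each at its lowest located minimum. Does a surrounding medium change the height of the barrier? The barrier, counted from the reactant at its lowest located minimum, rises by 2.0 kcal/mol on the way from the gas phase into the SMD (solvation model based on density) continuum model of acetonitrile, at B3LYP-D3(BJ)/def2-SVP, in electronic energy. And how much hangs on the choice of method? With the saddle point and the minima on both sides kept as optimised at B3LYP-D3(BJ)/def2-SVP, the barrier in enthalpy above the reactant at its lowest located minimum in the gas phase comes to 18.9 kcal/mol at B3LYP-D3(BJ)/def2-SVP, 20.8 kcal/mol at B3LYP/6-31G(d), 18.6 kcal/mol at B3LYP-D3(BJ)/6-31G(d), 28.7 kcal/mol at ωB97X-D/def2-TZVP and 26.3 kcal/mol at ωB97X-D/def2-SVP. The blind forecast of 29.0 kcal/mol for the barrier in enthalpy above the reactant at its lowest located minimum at ωB97X-D/def2-SVP//B3LYP-D3(BJ)/def2-SVP in the gas phase proved 2.7 kcal/mol too high.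

Now the geometry. How close has the nitrogen come to C9 at the saddle point? The optimised structures give N3-C9 measuring 1.42 Å at the product end of the path as the reference, and beside it stands N3-C9 measuring 2.11 Å at the transition state. The forecast of 2.20 Å for N3-C9 proved 0.09 Å too long, which counts as a hit.

And how stretched is the bond being lost? The path holds S1-C6 measuring 1.87 Å at the reactant end of the path and then S1-C6 measuring 2.69 Å at the transition state. The forecast of 2.50 Å for S1-C6 proved 0.19 Å too short.

Distances alone leave open how much bonding remains, and for that a scale is needed: charges are IAO charges and bond orders are Wiberg bond orders in the IAO basis, at B3LYP-D3(BJ)/def2-SVP. The two bonds in question carry a bond order of 0.31 for N3-C9 at the transition state and a bond order of 0.27 for S1-C6. What of the other bonds in the ring? In the unit of sulfur, carbon and nitrogen the calculation has a bond order of 1.57 for C4-S1 and a bond order of 2.35 for N3-C4. The three-carbon chain carries a bond order of 1.58 for C6-C8 and a bond order of 1.36 for C8-C9.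

Does electron density shift on the migrating unit? At its sulfur end the calculation sets 0.24 e on S1 at the reactant end of the path beside 0.02 e on S1 at the transition state. Its nitrogen end has -0.22 e on N3 at the reactant end of the path beside -0.30 e on N3 at the transition state.

Which motion makes up the imaginary mode? N3-C9 makes up 66% of the stretching of the two forming and breaking bonds in the imaginary mode.

That leaves the last question, the place of the saddle point on the path. N3-C9 has covered 31% of the way to its product bond order at the transition state, and S1-C6 has covered 71% of the way to its product bond order. Put as a sequence, along the path S1-C6 changes before N3-C9. The step is thus less synchronous than the forecaster guessed. On average the two forming and breaking bonds stand at 51% of their change in bond order at the transition state. The blind forecast that the transition state would be central holds: the transition state is central. For steps of this kind the more reliable ωB97M-V/def2-TZVP puts the reaction energy about 6 kcal/mol higher than ωB97X-D/def2-SVP does, which would make it about -1 kcal/mol in enthalpy for this step.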